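Start with what the forecaster could see, and what not. It had the two drawn molecules, the list of bonds that change, the method and the medium; it had no energy, no length and no bond order from the calculation. Put yourself in that position for a moment. Here is the reaction with its labels: `C[Si](C)(C)[N:8]=[N+:6]=[N-:9].CO[CH:1]=[CH2:4]>>CO[C@@H:1]1[N:8]([Si](C)(C)C)[N:6]=[N:9][CH2:4]1`. To fix the names, partner A is `C[Si](C)(C)[N:8]=[N+:6]=[N-:9]`, which bears N6, N8 and N9, and partner B is `[CH2:4]=[CH:1]OC`, which bears C1 and C4. What must happen, read from the drawing alone? N8-C1 forms and N9-C4 forms, and a ring of five atoms closes. N8 carries the trimethylsilyl group, N9 is the terminal nitrogen with the formal negative charge, C1 carries the methoxy group, and C4 is the methylene end.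

How did the forecaster go on from there? The forecaster reasoned that the filled pi orbital of the alkene would interact chiefly with the empty pi orbital of the azide. It thought that the largest share of the empty orbital would lie on the terminal nitrogen, and that the largest share of the filled one would lie on the unsubstituted carbon. The bond between those two atoms was therefore expected to be the shorter of the two at the saddle point. The other new bond should stay longer, the forecaster argued, since a large silyl group and a methoxy group would stand at its two ends. On the barrier, the forecaster reasoned that the frontier orbitals of an azide would be poorly matched to such an alkene, and that the azide would have to bend on the way to the ring. It expected no help from the silyl group, and it expected no strong release of energy. On the look of the saddle point, the forecaster pictured two long bonds and an alkene only partly pyramidalised, so it expected an early transition state.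

Now you may turn to the calculation, one item at a time. Which length comes up at the silylated nitrogen? The optimised saddle point has N8-C1 measuring 2.15 Å at the transition state. For that bond, the forecast of 2.32 Å for N8-C1 came out 0.17 Å too long. And at the terminal nitrogen? There the same structure shows N9-C4 measuring 2.08 Å. The forecast of 2.08 Å for N9-C4 came out exactly right, which counts as a hit.

How high is the climb? You need a convention before any energy makes sense: barriers are counted from the complex of the two partners; unless something else is named they are given in electronic energy, in the gas phase, at ωB97M-V/def2-TZVP//B3LYP-D3(BJ)/def2-SVP. On that footing the calculation finds a barrier in electronic energy above the complex of the two partners at ωB97M-V/def2-TZVP//B3LYP-D3(BJ)/def2-SVP in the gas phase that comes to 28.7 kcal/mol. As to the height, the blind forecast of 24.0 kcal/mol for the barrier in electronic energy above the complex of the two partners at ωB97M-V/def2-TZVP//B3LYP-D3(BJ)/def2-SVP in the gas phase came out 4.7 kcal/mol too low.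

One question is left: where on the path does the saddle point sit? You can ask the bond orders, and a word on their meaning belongs here: the charges are IAO charges and the bond orders are of Wiberg's kind, in the IAO basis, at B3LYP-D3(BJ)/def2-SVP. In these terms, N8-C1 stands at 33% of its change in bond order at the transition state, and N9-C4 stands at 42% of its change in bond order. Across the pair, the two forming bonds have made 38% of their change in bond order on average. Concerning the position of the saddle point, the blind forecast that the transition state would be early holds: the saddle point is early.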